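For the step `CC(C)(C)[N:8]=[N+:1]=[N-:3].FC(F)(F)C[C:9]#[CH:2]>>CC(C)(C)[n:8]1[n:1][n:3][cH:2][c:9]1CC(F)(F)F`, how high is the barrier, how long are the two forming bonds at the transition state, and what does that transition state look like?

The forecaster reasoned that the tert-butyl group on N8 and the trifluoroethyl group on C9 would get in each other's way as these two atoms meet. It thought that the substituted nitrogen N8 should be the less reactive end of the azide as well. It reasoned that N8-C9 should therefore trail N3-C2 at the transition state. It argued that the trifluoroethyl group should lower the orbitals of the alkyne somewhat and polarize C2, which would help N3 engage that carbon. The forecaster concluded that the transition state should be uneven, with N3-C2 the shorter of the two forming bonds and N8-C9 the longer. It pictured both forming bonds as still long at that point, and it expected the ring to be only beginning to close. It judged that the bending of the azide and of the alkyne should already be significant, and it concluded that the transition state would be central. The forecaster assumed an ordinary height for the barrier, since it saw no catalyst and no strong activation in the drawing. It expected the placing of the two substituents on neighbouring ring atoms to add a little to that height.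

The step drawn here, read from left to right, is a 1,3-dipolar cycloaddition of an azide to an alkyne. Partner A is `CC(C)(C)[N:8]=[N+:1]=[N-:3]`, which bears N1, N3 and N8, and partner B is `[CH:2]#[C:9]CC(F)(F)F`, which bears C2 and C9. The drawn product `CC(C)(C)[n:8]1[n:1][n:3][cH:2][c:9]1CC(F)(F)F` contains a five-membered ring of three nitrogen atoms and two carbon atoms. N8-C9 and N3-C2 are the two new bonds, so the tert-butyl group on N8 and the trifluoroethyl group on C9 end up on neighbouring ring atoms. C2 keeps its hydrogen and is joined to N3 in the ring.

Now to the calculation, starting from the geometry of the saddle point. The optimised structure has an N8-C9 distance of 2.25 Å at the transition state. The forecast of 2.30 Å for N8-C9 came out 0.05 Å too long, which counts as a hit. At the other end of the forming ring the calculation places an N3-C2 distance of 2.07 Å. The forecast of 2.15 Å for N3-C2 came out 0.08 Å too long, which counts as a hit. The finished ring has an N8-C9 distance of 1.37 Å at the product end of the path and an N3-C2 distance of 1.36 Å.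

The look of the transition state is the next question. Here, by bond order is meant the Wiberg bond order in the IAO basis, by charge the IAO charge, at B3LYP-D3(BJ)/def2-SVP. The new contacts stand at N8-C9 with a bond order of 0.27 at the transition state and N3-C2 with a bond order of 0.35. Inside the two partners the old multiple bonds show N1-N3 with a bond order of 2.07 and C9-C2 with a bond order of 2.52. Measured against the whole path, N8-C9 has made 21% of its change in bond order, and N3-C2 has made 25% of its change in bond order. The two forming bonds have made 23% of their change in bond order on average. The blind forecast that the transition state would be central does not hold: the saddle point is early. The path runs in one stage, and at the transition state, N3-C2 and N8-C9 are about equally far along. The charge on each molecule can be read at the same point, where the calculation has a net charge of 0.00 e on partner A at the transition state and a net charge of 0.00 e on partner B at the transition state.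

Energies come next. Unless something else is named, an energy here is an electronic energy with zero-point energy at ωB97X-D/def2-TZVP on geometries from B3LYP-D3(BJ)/def2-SVP in the gas phase and a barrier is counted from the complex of the two partners. A first look at the climb comes from a 14.7 kcal/mol barrier above the separated molecules, in electronic energy at B3LYP-D3(BJ)/def2-SVP in the gas phase. This climb splits into the cost of bending each partner and the attraction between the two bent partners. The 19.0 kcal/mol of electronic energy to distort partner A, the 9.6 kcal/mol of electronic energy to distort partner B and the electronic interaction energy of -13.9 kcal/mol between them add up to the barrier of 14.7 kcal/mol in electronic energy above the separated molecules at B3LYP-D3(BJ)/def2-SVP in the gas phase. The electronic distortion energy of partner A at B3LYP-D3(BJ)/def2-SVP in the gas phase, 19.0 kcal/mol, is larger than that of partner B, 9.6 kcal/mol. On the frontier orbitals, the gap from the HOMO of partner A to the LUMO of partner B at B3LYP-D3(BJ)/def2-SVP, 7.4 eV, and the gap from the HOMO of partner B to the LUMO of partner A at B3LYP-D3(BJ)/def2-SVP, 7.2 eV, are about the same. The step as a whole has a -61.6 kcal/mol reaction energy between the minima at the two ends of the path, in electronic energy with zero-point energy at ωB97X-D/def2-TZVP//B3LYP-D3(BJ)/def2-SVP in the gas phase.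

The height that the question asks for is a 26.2 kcal/mol barrier above the complex of the two partners, in electronic energy with zero-point energy at ωB97X-D/def2-TZVP//B3LYP-D3(BJ)/def2-SVP in the gas phase. The blind forecast of 24.0 kcal/mol for the barrier in electronic energy with zero-point energy above the complex of the two partners at ωB97X-D/def2-TZVP//B3LYP-D3(BJ)/def2-SVP in the gas phase came out 2.2 kcal/mol too low.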